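Which groups sit on the reacting atoms can be read off the drawing: `CC[C:3]#[N+:5][CH2-:1].C[C:8]#[C:6]c1ccoc1>>CC[C:3]1=[N:5][CH2:1][C:8](C)=[C:6]1c1ccoc1`.

As drawn, from left to right, this step is a 1,3-dipolar cycloaddition of a nitrile ylide to an alkyne.

What does the ylide carry? C3 bears an ethyl group and a triple bond to N5, which has a formal positive charge. N5 is also bonded to C1, a methylene end with a formal negative charge.

What does the alkyne carry? C8 bears a methyl group. C6 bears a furan ring, attached through a ring carbon one atom removed from the ring oxygen.

Which bonds change? Two bonds form: C3-C6 joins the ethyl-bearing end of the ylide to the furan-bearing alkyne carbon, and C1-C8 joins the methylene end to the methyl-bearing alkyne carbon. C6-C8, a triple bond in the alkyne, is a double bond in the product, and the carbon-nitrogen triple bond of the ylide is a double bond there too.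

What does the product look like? Its five-membered ring runs through C3, N5, C1, C8 and C6, and it has no formal charges.

Every barrier here is an electronic energy at B3LYP-D3(BJ)/def2-SVP; as its zero a barrier has the separated molecules; the geometries are those optimised in the gas phase, and a solvent model enters by single-point energies on them.

For this step the calculation gives a barrier of 7.7 kcal/mol in the gas phase and of 9.5 kcal/mol in a conductor-like polarizable continuum model of acetonitrile, a shift of +1.8 kcal/mol with the change of medium.

Across the 305 steps counted in this class, the median of the shifts is +1.8 kcal/mol, and +1.1 kcal/mol to +2.6 kcal/mol is the span of eight in ten; this step, itself counted, lies within that span.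

Should a further step of the class come up, the barrier in the conductor-like model of acetonitrile is estimated as the one in the gas phase plus 1.8 kcal/mol, in most cases within 0.8 kcal/mol, the farthest that the span runs from its median; the margin takes up the spread of the shift: how near a continuum model comes to a real solvent is another matter.

For the step at hand, 7.7 kcal/mol plus 1.8 kcal/mol gives 9.5 kcal/mol, the very value computed in the conductor-like model of acetonitrile, to the tenth; had nothing been added, 1.8 kcal/mol would lie between the two.

How often such an estimate holds was counted on some computed cases of the class; for further cases it may hold less often.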